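Student: In `CC(O)[CH:3](N)[C:6]#[N:9]`, how does the cyano group turn round to give `[C-]#[N+]C(N)C(C)O`, and how high is the climb?

Start with what the drawing shows. C3 is a carbon with four different neighbours: a hydrogen, an amino group, the carbon that bears the hydroxyl and methyl groups, and the cyano carbon C6. C6 is triply bonded to N9. In the product the same C3 is attached to N9, which now carries a formal positive charge, and C6 is the terminal atom with a formal negative charge. With labels the step is `CC(O)[CH:3](N)[C:6]#[N:9]>>CC(O)[CH:3](N)[N+:9]#[C-:6]`. Two bonds change. C3-C6 breaks. C3-N9 forms. The three reacting atoms make up a three-membered ring at the transition state, and every other bond is drawn the same on both sides.

What would one expect from the structures alone? The forecaster pictured the cyano unit sliding sideways past C3 as an almost intact fragment. It reasoned that C3 would take on cationic character on the way, and that the cyano unit would take on anionic character. The forecaster argued that the lone pair of the amino group should steady such a centre, so the old bond was expected to loosen while the new one was still weak. The forecaster judged the product to be the less stable isomer, so it expected a transition state on the product side. It thought that the amino group should bring the barrier below that of a plain alkyl nitrile, though the climb was still expected to be a hard one. The forecaster pictured a single sweep over one saddle, and it expected no resting place on the way.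

Now walk along the path. Two conventions come in here: energies are given in electronic energy at B3LYP-D3(BJ)/def2-SVP in the gas phase, unless something else is named, and a barrier is counted from the minimum at the reactant end of the path, and bond orders are Wiberg bond orders in the IAO basis.

Look at the three-membered ring while C3 is still on the carbon side of the cyano unit: 26% into the stretch of the path in which the bonds change, the electronic energy at B3LYP-D3(BJ)/def2-SVP in the gas phase stands at 49.0 kcal/mol above the minimum at the reactant end of the path; C3-N9 is 2.39 Å long (bond order 0.11), C3-C6 is 1.94 Å long (0.54). The next thing to ask is where the top of the path sits. On the position of the saddle: the blind forecast that the transition state would be late does not hold: judged by how far the bond changes have come, the transition state is central.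

How high is that top? The calculation gives a 53.8 kcal/mol barrier in electronic energy above the minimum at the reactant end of the path at B3LYP-D3(BJ)/def2-SVP in the gas phase. With the second functional on the same geometries the calculation gives a 51.5 kcal/mol barrier in electronic energy above the minimum at the reactant end of the path at ωB97M-V/def2-TZVP//B3LYP-D3(BJ)/def2-SVP in the gas phase. On the height: the blind forecast of 52.0 kcal/mol for the barrier in electronic energy above the minimum at the reactant end of the path at B3LYP-D3(BJ)/def2-SVP in the gas phase came out 1.8 kcal/mol too low, which counts as a hit.

Beyond the top, keep your eye on the contact of C3 with the nitrogen end, and go to the far end of the stretch: 98% into the stretch of the path in which the bonds change, the electronic energy at B3LYP-D3(BJ)/def2-SVP in the gas phase stands at 31.4 kcal/mol above the minimum at the reactant end of the path; C3-N9 is 1.53 Å long (bond order 0.85), C3-C6 is 2.49 Å long (0.03).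

Two questions remain, the sequence of the two bonds and the shape of the path. On the sequence: the blind forecast that C3-C6 would change before C3-N9 along the path holds: along the path C3-N9 lags behind C3-C6. On the shape: the forecast that the path would run in one stage holds: along the path the bonds change in one stage.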